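`[Pd+:2](<-[P:4](c1ccccc1)(c1ccccc1)c1ccccc1)([c:3]1c(n2c(scc2)n1)/C=N/N1CCN(C1=O)C(=O)C)<-[OH:1][B-:6](O)(O)[c:5]1ccc(cc1)F`

Two aryl groups take part: the fused imidazothiazole ring system sits on palladium Pd2 through C3, and the fluorophenyl ring sits on boron B6 through C5. The step is `[Pd+:2](<-[P:4](c1ccccc1)(c1ccccc1)c1ccccc1)([c:3]1c(n2c(scc2)n1)/C=N/N1CCN(C1=O)C(=O)C)<-[OH:1][B-:6](O)(O)[c:5]1ccc(cc1)F>>[Pd:2]([c:5]1ccc(cc1)F)(<-[P:4](c1ccccc1)(c1ccccc1)c1ccccc1)([c:3]1c(/C=N/N2C(=O)N(C(C)=O)CC2)n2ccsc2n1)<-[OH:1][B:6](O)O`. What happens here is the transmetalation of an aryl boronate to palladium. The fluorophenyl ring is the travelling group, while the imidazothiazole stays on Pd2 and keeps its imine arm, which ends in a cyclic urea bearing an acetyl group. Pd2-C5 forms and C5-B6 breaks. The drawing marks Pd2 as a cation and B6 as an anion, and B6 carries two hydroxyl groups besides O1. OrbMol v2 (a neural network potential) produced the coordinates and energies. O1 is a third hydroxyl oxygen on B6, and it gives both of its electrons to Pd2, linking boron and metal.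

The drawing leaves several matters open. What else sits on Pd2? P4 belongs to triphenylphosphine. Where is C5 before the step begins? The drawing leaves it out, but C5 bridges B6 and Pd2 from the start. Which groups lie across from each other on Pd2? Around Pd2, C5 faces P4 and O1 faces C3 at the top.

The shape comes next, starting with the travelling carbon. Pd2-C5 runs from 2.31 Å through 2.12 Å at the top to 2.04 Å. At the outset C5-B6 is 1.65 Å, at the top 2.02 Å. The angle Pd2-C5-B6 goes from 86° at the outset to 77° at the top. The oxygen link comes after that. B6-O1 stands at 1.48 Å at the top, against 1.57 Å at the outset and 1.39 Å at the finish. At the outset Pd2-O1 is 2.12 Å, at the top 2.14 Å. The phosphine completes the picture at the metal. At the outset Pd2-P4 is 2.25 Å, at the top 2.31 Å, at the finish 2.35 Å. The end drawing carries both aryl groups on Pd2, with boric acid attached to the metal through O1. The potential aims to copy ωB97M-V with def2-TZVPD.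

The energies complete the answer. Values are gas-phase electronic energy, measured from the starting form. The step requires a climb of 11.2 kcal/mol to the saddle point. The barrier belongs to a single starting conformer. The end lies 7.2 kcal/mol below the start, which leaves a return barrier of 18.4 kcal/mol. The earlier and later steps of the cycle were not computed.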